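`[H]/N=[C:3](/C#N)[CH2:9][C:7](=C)[O:8]C`

Two bonds have to be given up and one has to be made: C9-C3 breaks, C7-O8 breaks, and C3-O8 forms. In the reactant `[H]/N=[C:3](/C#N)[CH2:9][C:7](=C)[O:8]C` the methylene carbon C9 links the imine carbon C3, which also bears the cyano group, to the vinyl carbon C7, which bears the methoxy oxygen O8. The methoxy group is thus handed from C7 to C3 while the carbon chain is cut at C9. What remains of the vinyl ether part is the allene `C=[C:7]=[CH2:9]`, in which C9-C7 rises to a double bond. The other fragment is `[H]/N=[C:3](/C#N)[O:8]C`, with O8 now on the imine carbon. At the saddle point the reacting atoms C3, C9, C7 and O8 form a ring of four atoms.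

The saddle point and the minima on both sides of it were optimised at B3LYP-D3(BJ)/def2-SVP in the gas phase; each of the other levels enters as a single point on those structures. Two questions are open for this case. How high is the barrier of such an exchange through a ring of four atoms? And by how much does the number differ among the four levels applied to it?

A convention comes before any energy: what follows is electronic energy at B3LYP-D3(BJ)/def2-SVP in the gas phase wherever nothing else is named, with each barrier counted from the minimum at the reactant end of the path.

The shifts are taken in turn, starting with the level that shares the basis set of the optimisation. For this saddle point, in electronic energy in the gas phase, the change from B3LYP-D3(BJ)/def2-SVP to B3LYP/def2-SVP//B3LYP-D3(BJ)/def2-SVP raises the barrier, counted from the minimum at the reactant end of the path, by 1.4 kcal/mol. Next is the first of the two levels with a different basis set, where in electronic energy in the gas phase, the change from B3LYP-D3(BJ)/def2-SVP to M06-2X/def2-TZVP//B3LYP-D3(BJ)/def2-SVP raises the barrier, counted from the minimum at the reactant end of the path, by 4.6 kcal/mol. For the remaining level, in electronic energy in the gas phase, the change from B3LYP-D3(BJ)/def2-SVP to ωB97M-V/def2-TZVP//B3LYP-D3(BJ)/def2-SVP raises the barrier, counted from the minimum at the reactant end of the path, by 3.9 kcal/mol.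

The barriers themselves can now be set out in the same order, and nothing beyond these four levels and this single saddle point is covered by them: with the saddle point and the minima on both sides kept as optimised at B3LYP-D3(BJ)/def2-SVP, the barrier in electronic energy above the minimum at the reactant end of the path in the gas phase comes to 87.3 kcal/mol at B3LYP-D3(BJ)/def2-SVP, 88.8 kcal/mol at B3LYP/def2-SVP, 92.0 kcal/mol at M06-2X/def2-TZVP and 91.2 kcal/mol at ωB97M-V/def2-TZVP.

The reaction energies are a separate matter. Between the two end minima the calculation finds a reaction energy of 30.9 kcal/mol in electronic energy between the minima at the two ends of the path at B3LYP-D3(BJ)/def2-SVP in the gas phase. The same difference appears as a reaction energy of 30.7 kcal/mol in electronic energy between the minima at the two ends of the path at B3LYP/def2-SVP//B3LYP-D3(BJ)/def2-SVP in the gas phase. The third level yields a reaction energy of 30.2 kcal/mol in electronic energy between the minima at the two ends of the path at M06-2X/def2-TZVP//B3LYP-D3(BJ)/def2-SVP in the gas phase. The fourth level returns a reaction energy of 31.1 kcal/mol in electronic energy between the minima at the two ends of the path at ωB97M-V/def2-TZVP//B3LYP-D3(BJ)/def2-SVP in the gas phase.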